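A: One look at the step: `C[C:7]1([CH:5]=[CH2:4])N[C:2]1(N)[CH2:1]N>>C/[C:7](N/[C:2](N)=[CH:1]\N)=[CH:5]/[CH3:4]`. The forecaster thought of a retro-ene fragmentation of a three-membered ring.

B: What do the drawn structures fix?

A: The ring holds C2, C7 and a nitrogen. C7 carries a methyl group and a vinyl group made of C5 and C4. C2 carries an amino group and C1, and C1 carries another amino group and H1. Across the arrow C4-H1 forms, C1-H1 breaks and C2-C7 breaks; C2-C1 rises to a double bond, C7-C5 rises to a double bond and C4-C5 drops to a single bond.

B: What should all that cost?

A: The forecaster reasoned that opening the ring should lower the barrier. The amino groups on C2 and C1 should stabilise the developing double bond. The hydrogen shift would still carry its own intrinsic cost. The forecaster concluded that a figure for the barrier should come from setting those gains against that cost.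

B: And the shape at the top of the climb?

A: The forecaster pictured the electrons moving through a cyclic arrangement of six atoms: H1, C1, C2, C7, C5 and C4. It expected H1 roughly midway between C1 and C4, with C1-H1 elongated and C2-C7 stretched well beyond its normal length. The forecaster judged that the transition state would be central.

B: Then to the calculation. How high is the climb?

A: What follows is electronic energy at ωB97M-V/def2-TZVP on geometries from B3LYP-D3(BJ)/def2-SVP in the gas phase wherever nothing else is named, with each barrier counted from the minimum at the reactant end of the path. On the geometries optimised at B3LYP-D3(BJ)/def2-SVP, the saddle point's and those of the minima on both sides, the barrier in electronic energy above the minimum at the reactant end of the path in the gas phase comes to 27.8 kcal/mol at B3LYP-D3(BJ)/def2-SVP, 38.9 kcal/mol at M06-2X/def2-TZVP and 39.1 kcal/mol at ωB97M-V/def2-TZVP. The blind forecast of 31.0 kcal/mol for the barrier in electronic energy above the minimum at the reactant end of the path at ωB97M-V/def2-TZVP//B3LYP-D3(BJ)/def2-SVP in the gas phase came out 8.1 kcal/mol too low.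

B: And between the two ends?

A: The calculation assigns the step a -13.5 kcal/mol reaction energy in electronic energy between the minima at the two ends of the path at ωB97M-V/def2-TZVP//B3LYP-D3(BJ)/def2-SVP in the gas phase.

B: Now the bond that gives up the hydrogen.

A: The optimised structures have C1-H1 at 1.10 Å at the reactant end of the path and C1-H1 at 1.30 Å at the transition state. The forecast of 1.34 Å for C1-H1 came out 0.04 Å too long, which counts as a hit.

B: The ring bond?

A: For that bond the geometry shows C2-C7 at 1.53 Å at the reactant end of the path and C2-C7 at 2.15 Å at the transition state. The forecast of 2.10 Å for C2-C7 came out 0.05 Å too short, which counts as a hit.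

B: And the bond that H1 is heading for?

A: The computed path has C4-H1 at 1.55 Å and C4-H1 at 1.10 Å at the product end of the path. C4-H1 at the transition state, 1.55 Å, is longer than C1-H1, 1.30 Å.

B: What about the electrons on the receiving carbon?

A: Charges are IAO charges and bond orders are Wiberg bond orders in the IAO basis, at B3LYP-D3(BJ)/def2-SVP. C4 carries -0.30 e on C4 at the reactant end of the path and -0.44 e on C4 at the transition state. The migrating atom has 0.13 e on H1 at the reactant end of the path and 0.16 e on H1 at the transition state.

B: How far has each bond come?

A: The three bonds that form or break show C4-H1 with a bond order of 0.35, C1-H1 with a bond order of 0.55 and C2-C7 with a bond order of 0.22. C2-C7 has made 75% of its change in bond order. C1-H1 has made 41% of its change in bond order, and C4-H1 has made 37% of its change in bond order. At the transition state, C2-C7 is further along than C1-H1.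

B: And the whole picture of the saddle point?

A: On average the three forming and breaking bonds stand at 51% of their change in bond order at the transition state, with a synchronicity of 0.76 at the transition state. Along the path the bonds change in one stage. The blind forecast that the transition state would be central holds: the transition state is central.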